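`COC(=O)[C:5]1=[C:1](c2ccc(C#N)cc2)[CH2:8][N:2]=[N:4][CH2:7]1`

How does this ring lose its nitrogen, and how high is the climb on the way?

Let us begin with what the drawing shows. The reactant is a ring of six atoms. Two groups sit on it: the ester group on C5, and on C1 a phenyl ring bearing a cyano group. C5 and C1 are joined by the ring's carbon-carbon double bond. Next to them stand the two methylene carbons, C7 on C5 and C8 on C1, and these carry the nitrogen atoms N4 and N2, which are doubly bonded to each other. Here is the whole step: `COC(=O)[C:5]1=[C:1](c2ccc(C#N)cc2)[CH2:8][N:2]=[N:4][CH2:7]1>>COC(=O)[C:5]([C:1](c1ccc(C#N)cc1)=[CH2:8])=[CH2:7].[N:2]#[N:4]`. As drawn, from left to right, this step is a retro-Diels-Alder loss of dinitrogen from a 3,6-dihydropyridazine to a diene. So C8-N2 and C7-N4 are the two bonds that break, N2 and N4 leave as dinitrogen, and C1-C5 drops to a single bond while C8-C1 and C5-C7 rise to double bonds.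

What would one expect from these structures alone? One would expect a strong driving force, with a nitrogen triple bond leaving and a conjugated diene staying behind. The forecaster reasoned that nitrogen loss from a ring like this should be easy, with a moderate barrier. It expected one transition state with no intermediate, both carbon-nitrogen bonds stretching in a single event. The forecaster reasoned that the aryl group on C1 would ease the stretching of C8-N2, whereas the ester group on C5 should do less for the C7 end. C8-N2 was therefore expected to change before C7-N4. The forecaster judged that the transition state should be central since the ring would have to open before nitrogen could depart.

Now we can walk along the path. Energies are given in electronic energy at B3LYP-D3(BJ)/def2-SVP in the gas phase, unless something else is named, and a barrier is counted from the minimum at the reactant end of the path. Bond orders are Wiberg bond orders in the IAO basis. Take C8-N2 and C7-N4: at 2% of the stretch of the path in which the bonds change the electronic energy at B3LYP-D3(BJ)/def2-SVP in the gas phase is 2.6 kcal/mol above the minimum at the reactant end of the path, with C8-N2 at 1.60 Å (bond order 0.87), C7-N4 at 1.53 Å (0.92).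

Where does the transition state lie? The transition state lies at 30% of the stretch of the path in which the bonds change.

How high is that point? The calculation gives a barrier in electronic energy above the minimum at the reactant end of the path at ωB97M-V/def2-TZVP//B3LYP-D3(BJ)/def2-SVP in the gas phase that comes to 12.5 kcal/mol. Beside it stands a barrier in electronic energy above the minimum at the reactant end of the path at B3LYP-D3(BJ)/def2-SVP in the gas phase that comes to 9.9 kcal/mol. The blind forecast of 26.0 kcal/mol for the barrier in electronic energy above the minimum at the reactant end of the path at B3LYP-D3(BJ)/def2-SVP in the gas phase came out 16.1 kcal/mol too high. On the position of the saddle point, the blind forecast that the transition state would be central does not hold: the two breaking bonds have made 39% of their change in bond order at the transition state, on average: by that measure (under 40% early, over 60% late) it is early; where it lies on the way, in per cent of the stretch, is another measure.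

And do C8-N2 and C7-N4 change together or one after the other? C8-N2 reaches half of its change at 32% of the stretch of the path in which the bonds change, and C7-N4 reaches half of its change at 41% of that stretch. Regarding the sequence, the blind forecast that C8-N2 would change before C7-N4 along the path has the numbers leaning its way: they put C8-N2 ahead, though not by enough on every measure for a firm call. The forecast that the path would run in one stage holds: the path has a single stage.

On the other side of the transition state, look again at C8-N2 and C7-N4: at 96% of the stretch of the path in which the bonds change the electronic energy at B3LYP-D3(BJ)/def2-SVP in the gas phase is 17.8 kcal/mol below the minimum at the reactant end of the path, with C8-N2 at 2.54 Å (bond order 0.05), C7-N4 at 2.46 Å (0.06). At 96% of that stretch the path is not yet at its end: the energy there lies 14.5 kcal/mol above the minimum at the product end of the path. The step has a reaction energy of -32.3 kcal/mol in electronic energy between the minima at the two ends of the path at B3LYP-D3(BJ)/def2-SVP in the gas phase. With the geometries unchanged, a better level, ωB97M-V/def2-TZVP, gives this step a reaction energy of -37.8 kcal/mol.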